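An isopropoxy group sits on one reacting carbon and a chlorine atom on the other in the reaction as drawn, `CC(C)O[CH2:2][C:3][Cl:5]>>CC(C)O/[CH:2]=[CH:3]\[Cl:5]`. The step drawn here, read from left to right, is a 1,2-shift of hydrogen in a singlet carbene. The reactant, `CC(C)O[CH2:2][C:3][Cl:5]`, is a neutral open chain in which the oxygen links the isopropyl carbon, itself bearing two methyl groups, to C2. C2 is a saturated carbon with four single bonds: to that oxygen, to C3, to the named hydrogen H2 and to a second hydrogen, which carries no label and remains on C2. C3 is the carbene carbon. As drawn, it has only two bonds, one to C2 and one to Cl5, and it bears no hydrogen. The two reacting carbons are neighbours: C2 has two hydrogens and C3 has none. Reactant and product are isomers, and neither structure contains a ring. The H2-C2 bond breaks and the H2-C3 bond forms in the same step. C2-C3 rises to a double bond. Cl5 remains on C3, the oxygen remains on C2, and the bonds within the isopropyl group are the same on both sides of the reaction. The product, `CC(C)O/[CH:2]=[CH:3]\[Cl:5]`, has a new carbon-carbon double bond: C2 now bears the oxygen and one hydrogen, C3 bears Cl5 and the former H2, and the oxygen and Cl5 are drawn on the same side of that double bond. Gas phase, electronic energies, barriers from the reactant at its lowest located minimum; the geometries come from B3LYP-D3(BJ)/def2-SVP. The barrier of this step: 4.5 kcal/mol at B3LYP-D3(BJ)/def2-SVP; 3.8 kcal/mol at ωB97M-V/def2-TZVP; the move, -0.7 kcal/mol. Among the 117 steps of its class computed alike the median move is +0.8 kcal/mol; between -0.7 kcal/mol and +2.2 kcal/mol lie eight of ten: this step lies at the lower edge of that span. Add the class's median to a barrier at B3LYP-D3(BJ)/def2-SVP: in eight of ten or more of these steps the sum lay within 1.5 kcal/mol of the barrier at ωB97M-V/def2-TZVP; on a next step of the class allow for as much. On this step itself 4.5 kcal/mol with the median added gives 5.3 kcal/mol, 1.5 kcal/mol from the 3.8 kcal/mol at ωB97M-V/def2-TZVP: within that allowance; with nothing added the two barriers lie 0.7 kcal/mol apart; this step is itself among the 117 steps counted.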